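`COc1ccc([S@:5]([CH2:1][CH3:7])=[O:6])cc1>>[CH2:7]=[CH2:1].COc1ccc([S:5][OH:6])cc1`

`FC(F)(F)c1ccc([S@@:5]([CH2:1][CH3:7])=[O:6])cc1>>[CH2:7]=[CH2:1].FC(F)(F)c1ccc([S:5][OH:6])cc1`

Each of the two reactions drawn here, read from left to right, is a sulfoxide syn elimination.

One change separates the two structures: the para substituent on the aryl ring, a methoxy group in the methoxy member and a trifluoromethyl group in the trifluoromethyl member. Each molecule is an aryl ethyl sulfoxide. S5 carries O6, the aryl ring and an ethyl group; C1 is the methylene carbon of that ethyl group, bonded to S5, and C7 is its methyl carbon, with H7 as one of its three hydrogens. Both members change the same bonds. H7-O6 forms, H7-C7 breaks and C1-S5 breaks, so H7 passes from C7 to O6 and the ethyl group parts from sulfur. C7-C1 rises to a double bond, and S5-O6 drops to a single bond. The changed group stands on none of these atoms and on no neighbour of them: it sits on the ring carbon para to the ring carbon that holds S5, further off, at the opposite end of the ring. Each member gives two products. One is ethene, built from C1 and C7 with their remaining hydrogens. The other is an aryl sulfenic acid: S5 keeps the ring and O6, O6 now holds the former H7, and the ring keeps its para group.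

One set of geometries, from the gas phase, serves both media; two barriers that lie 1.0 kcal/mol or less apart count as too close to call; the numbers compared are electronic energies at B3LYP-D3(BJ)/def2-SVP; both members' barriers are counted from the reactant at its lowest located minimum.

The barriers in the gas phase are 24.3 kcal/mol for the methoxy member and 23.3 kcal/mol for the trifluoromethyl member: 1.0 kcal/mol apart, and so too close to call.

For the methoxy member the barrier in a conductor-like polarizable continuum model of acetonitrile is 27.0 kcal/mol, for the trifluoromethyl member it is 25.9 kcal/mol: the trifluoromethyl member has the lower one, by 1.1 kcal/mol.

The methoxy member's barrier moves by +2.7 kcal/mol from the gas phase to the conductor-like model of acetonitrile, the trifluoromethyl member's by +2.6 kcal/mol; with its sign, as the trifluoromethyl member's barrier less the methoxy member's, the gap reads -1.0 kcal/mol and then -1.1 kcal/mol: a move of 0.1 kcal/mol.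

For the 74 pairs counted in this class, which 69 reactions make up, the median size of a barrier's move is 1.8 kcal/mol, that of a gap's move 0.5 kcal/mol; 1.5 kcal/mol or less holds for eight of ten gaps; among the 59 pairs with a called gap in the gas phase the order is the same in the conductor-like model of acetonitrile for 53, the other way round for 2 and too close to call for 4; this pair is among those counted.

Where a further pair of the class comes in, what the gap is in the gas phase serves as the estimate in the conductor-like model of acetonitrile, and 1.5 kcal/mol is what eight of ten keep within; against a gap's 0.5 kcal/mol, a barrier's own median move is 1.8 kcal/mol: twice as much or more; what is counted is how the change of medium carries through a pair, not the error of the continuum model.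

Here the gap moves by 0.1 kcal/mol and so lies within the 1.5 kcal/mol that eight of ten keep; and an order that cannot be called in the gas phase is called in the conductor-like model of acetonitrile: the lower barrier is the trifluoromethyl member's.

How often such an estimate holds was counted on some computed cases of the class; for further cases it may hold less often.

B3LYP-D3(BJ)/def2-SVP puts the gas-phase barriers too low: on the same geometries ωB97M-V/def2-TZVP gives 36.4 kcal/mol for the methoxy member and 35.4 kcal/mol for the trifluoromethyl member.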